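`C/[CH:2]=[C:1](/N)[CH:7](C)[CH:8]=O`

On seeing the structures, the forecaster thought of a shift of the formyl carbon C8 from one terminus of a three-carbon unit to the other. The reaction is `C/[CH:2]=[C:1](/N)[CH:7](C)[CH:8]=O>>C[CH:2]([CH:8]=O)/[C:1](N)=[CH:7]/C`. In the reactant `C/[CH:2]=[C:1](/N)[CH:7](C)[CH:8]=O`, C8 is bonded to C7, and C2 and C1 share the double bond. In the product `C[CH:2]([CH:8]=O)/[C:1](N)=[CH:7]/C`, C8 is bonded to C2, and the double bond lies between C1 and C7. C2-C8 forms and C8-C7 breaks. C2-C1 drops to a single bond, and C1-C7 rises to a double bond. The amino group stands on C1 on both sides, and C2 and C7 each carry a methyl group and a hydrogen. The reacting atoms C2, C1, C7 and C8 form a ring of four atoms at the transition state.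

The forecaster reasoned that reactant and product are the same kind of molecule, so that the step should be close to thermoneutral. It reasoned that the transition state should therefore be central, with C8 expected to bridge C2 and C7 at roughly equal and stretched distances. The forecaster held that such a shift of a saturated carbon would be very costly. It thought that an acyl carbon should be easier to move, because its carbonyl oxygen could hold electron density while C8 is partly bonded to both termini. The forecaster argued that the lone pair of the amino group would feed the allylic unit, so that the cost should come out below that of a bare hydrocarbon frame. The methyl groups were thought to be passive.

The geometry of the saddle point comes next. The calculation gives C2-C8 at 1.87 Å and C8-C7 at 1.84 Å at the transition state. For what follows, the bond orders are of Wiberg's kind, in the IAO basis and the charges are IAO charges, at B3LYP-D3(BJ)/def2-SVP on the data set's geometries. The calculation gives a bond order of 0.55 for C2-C8 at the transition state and a bond order of 0.57 for C8-C7. The two bonds of the three-carbon unit show a bond order of 1.14 for C1-C7 and a bond order of 1.16 for C2-C1. On how far each of the two bonds to C8 has come: C2-C8 has made 56% of its change in bond order, and C8-C7 has made 42% of its change in bond order. For the pair, on average the two forming and breaking bonds stand at 49% of their change in bond order, and the calculation gives a synchronicity of 0.86 at the transition state. The charges at the migrating carbon and at the two termini are 0.21 e on C8 at the transition state, -0.20 e on C7 and -0.20 e on C2.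

How high does this four-membered arrangement stand? For the energies, energies are given in electronic energy at B3LYP-D3/TZVP in the gas phase, unless something else is named, and a barrier is counted from the reactant as the data set optimised it on its own. The energies are the RGD1 data set's own, at B3LYP-D3/TZVP; the set assigned the saddle point to this reaction with a trained classifier and reports no path followed from it at a DFT level; bond orders and charges are ours, at B3LYP-D3(BJ)/def2-SVP on the data set's geometries. The calculation gives a barrier of 42.0 kcal/mol in electronic energy at B3LYP-D3/TZVP in the gas phase (above the reactant as the data set optimised it on its own). Between the two sides it gives a reaction energy of -1.9 kcal/mol in electronic energy at B3LYP-D3/TZVP in the gas phase (between the molecules of the two sides, each as the data set optimised it on its own). For the back reaction it gives a reverse barrier of 43.9 kcal/mol in electronic energy at B3LYP-D3/TZVP in the gas phase (above the product as the data set optimised it on its own).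

The verdicts are taken guess by guess. On the position of the saddle point: the blind forecast that the transition state would be central holds: the saddle point is central. On the forming bond: the blind forecast of 2.20 Å for C2-C8 at the transition state came out 0.33 Å too long. On the breaking bond: the forecast of 2.20 Å for C8-C7 came out 0.36 Å too long. On the height: the blind forecast of 33.0 kcal/mol for the barrier in electronic energy at B3LYP-D3/TZVP in the gas phase (above the reactant as the data set optimised it on its own) came out 9.0 kcal/mol too low.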